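The bonds to make and break stand at named atoms in `C[C@@H:4]([C:7](=O)O)[CH2:5]N>>C/[CH:4]=[CH:5]/N.O=[CH:7]O`: C7-H5 is made, while C5-H5 and C4-C7 are broken. A class here gathers steps in which the same bonds change; in this step a carbon-hydrogen bond forms, a carbon-carbon bond breaks, a carbon-hydrogen bond breaks and a carbon-carbon single bond becomes a double bond; its fellow members are steps that start from one molecule, from two public data sets, recomputed here. Of a structure only the changing bonds, and which of them have an atom in common, decide on membership; 10 non-hydrogen atoms is the largest member's size. The reactant `C[C@H:4]([CH2:5]N)[C:7](=O)O` is a beta-amino acid, one neutral molecule with no ring, and two neutral molecules come out of the step. C4 is its stereocentre and carries a methyl group, one hydrogen, the acid carbon C7 and the methylene carbon C5. C5 carries a primary amino group and two hydrogens, of which H5 is the one that changes partner. C7 carries a carbonyl oxygen and a hydroxyl group, and C4 is its one carbon neighbour. H5 starts on C5 and ends on C7, an atom two bonds away through C4. At the saddle point C4, C5, H5 and C7 make up a ring of four atoms. C4-C5 rises to a double bond. One product, `C/[CH:4]=[CH:5]/N`, is an enamine: C4 now bears the methyl group and one hydrogen, C5 bears the amino group and one hydrogen, and the methyl and amino groups are drawn trans across the new double bond. The other product, `O=[CH:7]O`, is formic acid, with the former H5 on C7 beside the carbonyl oxygen and the hydroxyl group. Counted from the minimum at the reactant end of the path: electronic energies, gas phase, geometries from B3LYP-D3(BJ)/def2-SVP throughout. +2.7 kcal/mol: by so much this step's barrier moves from B3LYP-D3(BJ)/def2-SVP, 72.5 kcal/mol, to ωB97M-V/def2-TZVP, 75.2 kcal/mol. Of its class 309 steps are computed alike: for them that move has a median of +2.7 kcal/mol, and eight of ten lie between +0.1 kcal/mol and +5.4 kcal/mol: this step lies inside that span. For a next step of this class computed alike, add the class's median to its barrier at B3LYP-D3(BJ)/def2-SVP and allow 2.7 kcal/mol either way for the barrier at ωB97M-V/def2-TZVP: the sum lay that near in eight of ten or more of the steps counted. With nothing added this step's barriers at B3LYP-D3(BJ)/def2-SVP and at ωB97M-V/def2-TZVP lie 2.7 kcal/mol apart; the class's median added gives a sum of 75.2 kcal/mol, 0.0 kcal/mol away: within the allowance. This step is one of the 309 steps counted.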